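Two bonds have to be made in `O=Cc1cccc([C:3]#[N+:9][S-:6])c1.C[CH:7]=[CH2:8]>>C[C@@H:7]1[S:6][N:9]=[C:3](c2cccc(C=O)c2)[CH2:8]1`: C3-C8 and S6-C7. As drawn, from left to right, this step is a 1,3-dipolar cycloaddition of a nitrile sulfide to an alkene. The nitrile sulfide `O=Cc1cccc([C:3]#[N+:9][S-:6])c1` is a benzene ring with two substituents meta to each other. One is a formyl group. The other is a chain of three atoms, in which C3 is attached to the ring and triply bonded to N9, and N9 is singly bonded to S6. A formal positive charge stands on N9 and a formal negative charge on S6. The alkene `[CH2:8]=[CH:7]C` is propene: C7 carries a methyl group and one hydrogen and is doubly bonded to C8, a terminal methylene carbon. The two new bonds close a five-membered ring in the product `C[C@H:7]1[CH2:8][C:3](c2cccc(C=O)c2)=[N:9][S:6]1`, running S6, N9, C3, C8, C7. C8-C7 drops to a single bond. The triple bond C3-N9 is drawn as a double bond in the product, where N9 and S6 carry no formal charge. C7 is a stereocentre there, drawn as one configuration. Each barrier stands above the separated molecules; a solvent model enters by single points alone, on the geometries optimised in the gas phase; every barrier here is an electronic energy at B3LYP-D3(BJ)/def2-SVP. This step's barrier stands at 4.2 kcal/mol in the gas phase and at 6.4 kcal/mol in a conductor-like polarizable continuum model of acetonitrile, a shift of +2.2 kcal/mol with the change of medium. Among the steps counted for the class, 570 in all, the barrier shifts by a median of +2.6 kcal/mol, in eight of ten steps by +1.7 kcal/mol to +4.4 kcal/mol; this step is one of the counted; it lies within that span. Turning to a further step of this class, the barrier in the conductor-like model of acetonitrile is estimated as the one in the gas phase plus 2.6 kcal/mol, the margin being 1.8 kcal/mol, the span's greatest distance from the median; the margin tells how well the one medium's barrier can stand in for the other's, nothing on the continuum model's accuracy; with 1.8 kcal/mol of margin on 2.6 kcal/mol, eight cases of ten share the sign of the shift, while its size runs from +1.7 kcal/mol to +4.4 kcal/mol. Worked through for this step, 4.2 kcal/mol plus 2.6 kcal/mol equals 6.8 kcal/mol; in the conductor-like model of acetonitrile the calculation finds 6.4 kcal/mol; the two lie 0.4 kcal/mol apart, inside the margin; with nothing added the gap would be 2.2 kcal/mol.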